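`C[C:7](=[CH2:5])[NH:6][CH2:4][CH2:1]O`

What has to happen to the bonds? C1-C5 forms and C1-C4 breaks. In the reactant `C[C:7](=[CH2:5])[NH:6][CH2:4][CH2:1]O` the carbon C1, which carries the hydroxyl group, is bonded to C4, and C4 is bonded to the nitrogen N6. On the other side of N6 stands C7, which bears a methyl group and a double bond to the methylene end C5. In the product `C/[C:7]([CH2:5][CH2:1]O)=[NH+:6]/[CH2-:4]` C1 is bonded to C5. C4 remains on N6 as a methylene end with a formal negative charge, and N6 carries a formal positive charge. C7-C5 drops to a single bond, and N6-C7 rises to a double bond. The whole change reads `C[C:7](=[CH2:5])[NH:6][CH2:4][CH2:1]O>>C/[C:7]([CH2:5][CH2:1]O)=[NH+:6]/[CH2-:4]`.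

How high is the saddle point between these two minima, and how does the number depend on the level that is asked? Before any energy can be read, its convention has to be known: the level is B3LYP-D3(BJ)/def2-SVP in the gas phase and the energies are given in electronic energy, unless something else is named; a barrier is counted from the minimum at the reactant end of the path. The saddle point and the minima on both sides were optimised at that level; each of the other two levels is a single point on those structures.

What does leaving out the dispersion term from the name of the level do to the number? In the calculation, going from B3LYP-D3(BJ)/def2-SVP to B3LYP/def2-SVP//B3LYP-D3(BJ)/def2-SVP, in electronic energy in the gas phase, raises the barrier, counted from the minimum at the reactant end of the path, by 1.3 kcal/mol.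

What does the third level do, which differs in both parts of its name? Here going from B3LYP-D3(BJ)/def2-SVP to M06-2X/def2-TZVP//B3LYP-D3(BJ)/def2-SVP, in electronic energy in the gas phase, raises the barrier, counted from the minimum at the reactant end of the path, by 6.2 kcal/mol.

With the shifts known, what are the barriers themselves, in the same order of levels? For this migration of C1, the barrier in electronic energy above the minimum at the reactant end of the path in the gas phase, always with the saddle point and the minima on both sides as optimised at B3LYP-D3(BJ)/def2-SVP, comes to 74.1 kcal/mol at B3LYP-D3(BJ)/def2-SVP, 75.4 kcal/mol at B3LYP/def2-SVP and 80.3 kcal/mol at M06-2X/def2-TZVP.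

What remains to be asked is where the product minimum lies relative to the reactant minimum. The geometry's own level yields a 28.3 kcal/mol reaction energy in electronic energy between the minima at the two ends of the path at B3LYP-D3(BJ)/def2-SVP in the gas phase. The second level has a 27.9 kcal/mol reaction energy in electronic energy between the minima at the two ends of the path at B3LYP/def2-SVP//B3LYP-D3(BJ)/def2-SVP in the gas phase. The third level returns a 33.6 kcal/mol reaction energy in electronic energy between the minima at the two ends of the path at M06-2X/def2-TZVP//B3LYP-D3(BJ)/def2-SVP in the gas phase.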